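Here is what the forecaster saw first, and I want you to look at it the same way: `C[c:2]1[n:3][n:9][n:4](C2CC2)[n:7]1>>C[C:2]#[N+:7][N-:4]C1CC1.[N:3]#[N:9]`. As drawn, from left to right, this step is a loss of dinitrogen from a 2,5-disubstituted tetrazole to a nitrile imine.

Read the drawing with me before anything else. The ring has five atoms, C2, N3, N9, N4 and N7. C2 carries the methyl group and N4 carries the cyclopropyl group. On the right of the arrow, N3 and N9 have left as dinitrogen. C2 and N7 are now joined by a triple bond, N7 bears a formal positive charge, and N4 bears a formal negative one. So two ring bonds break, C2-N3 and N4-N9, and you can read all of that off the page.

Now, what would you make of the price of this change? The forecaster reasoned that the ring would have to surrender its delocalization before the new dinitrogen bond order could appear. It concluded that this surrender would set the height of the barrier.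

Next question: where on the path should the saddle point lie? The forecaster reasoned that the delocalization would be lost early. It thought that dinitrogen character would develop only once both bonds were well stretched. That should give a late transition state with both breaking bonds elongated.

And which of the two bonds should stretch the further? The forecaster argued that C2-N3 would be the more advanced since the carbon end would gain the most from the nitrile triple bond. N4-N9 was expected to trail it. The forecaster guessed a length for each bond, with C2-N3 the longer.

Keep those expectations in mind, and let us open the calculation, taking the geometry to begin with. Look at the carbon-nitrogen bond, where the optimised structures show C2-N3 measuring 1.36 Å at the reactant end of the path and then C2-N3 measuring 1.81 Å at the transition state. The forecast of 2.10 Å for C2-N3 came out 0.29 Å too long.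

What about the nitrogen-nitrogen bond? On the same path you find N4-N9 measuring 1.32 Å at the reactant end of the path and then N4-N9 measuring 2.17 Å at the transition state. For this second bond, the forecast of 1.95 Å for N4-N9 came out 0.22 Å too short.

The saddle point itself carries a single imaginary frequency of 431i cm-1. How is that motion shared out? C2-N3 makes up 85% of the stretching of the two breaking bonds in the imaginary mode, and N4-N9 makes up 15% of the stretching of the two breaking bonds in the imaginary mode.

Lengths are one measure, so let us turn to the electrons. By bond order is meant the Wiberg bond order in the IAO basis, by charge the IAO charge, at B3LYP-D3(BJ)/def2-SVP. The bond order of N4-N9 at the transition state, 0.33, is smaller than that of C2-N3, 0.52. On the other side of the ledger, the saddle point has a C2-N7 bond order of 1.88 at the transition state and an N9-N3 bond order of 2.51. Look at the nitrogen that keeps the cyclopropyl group, where the calculation has 0.16 e on N4 at the reactant end of the path and -0.18 e on N4 at the transition state.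

How far along is the whole event, then? Along the path the bonds change in one stage. C2-N3 has covered 62% of the way to its product bond order at the transition state, and N4-N9 has covered 75% of the way to its product bond order. The forecast that C2-N3 would be the more advanced does not hold: N4-N9 is both longer and further along. On average the two breaking bonds stand at 69% of their change in bond order. The blind forecast that the transition state would be late holds: the transition state is late.

That leaves the energy, the question we opened with. The level is ωB97M-V/def2-TZVP//B3LYP-D3(BJ)/def2-SVP in the gas phase and the energies are given in free energy (harmonic, 1 atm), unless something else is named; a barrier is counted from the reactant at its lowest located minimum. Between the two sides of the arrow, the calculation places a reaction energy of 11.3 kcal/mol in free energy (harmonic, 1 atm) between the separate, relaxed molecules of the two sides at ωB97M-V/def2-TZVP//B3LYP-D3(BJ)/def2-SVP in the gas phase. And how high is the climb itself? The path crosses a 47.2 kcal/mol barrier in free energy (harmonic, 1 atm) above the reactant at its lowest located minimum at ωB97M-V/def2-TZVP//B3LYP-D3(BJ)/def2-SVP in the gas phase. The blind forecast of 41.0 kcal/mol for the barrier in free energy (harmonic, 1 atm) above the reactant at its lowest located minimum at ωB97M-V/def2-TZVP//B3LYP-D3(BJ)/def2-SVP in the gas phase came out 6.2 kcal/mol too low.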